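Question: for the step `CC(C)O[C:6]1=[C:4](C(F)(F)F)[CH2:5][N:3]=[N:8][CH2:2]1>>CC(C)O[C:6]([C:4](C(F)(F)F)=[CH2:5])=[CH2:2].[N:3]#[N:8]`, which bonds change, how high is the barrier, and where along the path does the transition state lie?

Answer. The ring as drawn has six members: C6, C4, C5, N3, N8 and C2. C6 carries an isopropoxy group through its oxygen, C4 carries a trifluoromethyl group, and these two carbons share the ring double bond. C5 is a methylene group between C4 and N3, so the carbon with the trifluoromethyl group stands next to one reacting carbon-nitrogen bond. C2 is a methylene group between C6 and N8, so the carbon with the oxygen stands next to the other. N3 and N8 are joined by a double bond. The drawn products are dinitrogen and an open chain with C5 and C2 as methylene ends.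

The step drawn here, read from left to right, is a retro-Diels-Alder loss of dinitrogen from a 3,6-dihydropyridazine to a diene.

Two bonds break, C5-N3 and C2-N8. As drawn, C5-C4 and C6-C2 each rise to a double bond, C4-C6 drops to a single bond, and N8-N3 goes from a double bond to the triple bond of dinitrogen.

From these structures a forecaster would weigh the two groups on the alkene and the two breaking bonds. The forecaster argued that the two groups should change the cost of the step little, since one would give electrons and the other would withdraw them. The forecaster reasoned that stretching C5-N3 would spread allylic radical character over C5, C4 and C6, and that the lone pair of the oxygen on C6 should stabilise it. Stretching C2-N8 would instead place spin on C4, and the forecaster thought the trifluoromethyl group there would stabilise it less. The forecaster concluded that C5-N3 would change before C2-N8 and that C2-N8 would follow in one continuous descent of a single stage. The forecaster reasoned that the large driving force of forming dinitrogen should bring the transition state toward the reactant side, and it judged the position central.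

Now to the calculation. Energies are given in electronic energy at B3LYP-D3(BJ)/def2-SVP in the gas phase, unless something else is named, and a barrier is counted from the minimum at the reactant end of the path. Throughout, the bond orders are of Wiberg's kind, in the IAO basis.

What do the two carbon-nitrogen bonds look like on the climb? At 24% of the stretch of the path in which the bonds change the electronic energy at B3LYP-D3(BJ)/def2-SVP in the gas phase is 9.8 kcal/mol above the minimum at the reactant end of the path, with C5-N3 at 1.70 Å (bond order 0.71), C2-N8 at 1.86 Å (0.62).

Where does the transition state lie? The transition state comes at 28% of the stretch of the path in which the bonds change.

How high is it? The step has a barrier in electronic energy above the minimum at the reactant end of the path at B3LYP-D3(BJ)/def2-SVP in the gas phase that comes to 10.1 kcal/mol, and beside it stands a barrier in electronic energy above the minimum at the reactant end of the path at ωB97M-V/def2-TZVP//B3LYP-D3(BJ)/def2-SVP in the gas phase that comes to 12.7 kcal/mol. The blind forecast of 33.0 kcal/mol for the barrier in electronic energy above the minimum at the reactant end of the path at B3LYP-D3(BJ)/def2-SVP in the gas phase came out 22.9 kcal/mol too high. On the position along the path, the blind forecast that the transition state would be central does not hold: judged by how far the bond changes have come, the transition state is early.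

Past the summit, the two carbon-nitrogen bonds are the thing to watch again. How much of them remains further on? At 75% of the stretch of the path in which the bonds change the electronic energy at B3LYP-D3(BJ)/def2-SVP in the gas phase is 13.1 kcal/mol below the minimum at the reactant end of the path, with C5-N3 at 2.26 Å (bond order 0.11), C2-N8 at 2.35 Å (0.11). The point at 75% of that stretch is not the path's end: its energy stands 20.9 kcal/mol above the minimum at the product end of the path. The step comes with a -34.0 kcal/mol reaction energy in electronic energy between the minima at the two ends of the path at B3LYP-D3(BJ)/def2-SVP in the gas phase.

Do the two carbon-nitrogen bonds change together or one after the other? C5-N3 is half changed at 39% of the stretch of the path in which the bonds change, and C2-N8 is half changed at 33% of that stretch. As for the sequence, the blind forecast that C5-N3 would change before C2-N8 along the path has the numbers leaning against it: they put C2-N8 ahead, though not by enough on every measure for a firm call.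

How many stages does the path have? The forecast that the path would run in one stage holds: the path has a single stage. B3LYP-D3(BJ)/def2-SVP puts this step's reaction energy too high: on the same geometries ωB97M-V/def2-TZVP gives -39.1 kcal/mol.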